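Let us put the step on the board: `CC(=O)c1cc[c:6](-[c:8]2[n:7][o:1][c:3](=O)[o:5]2)o1>>CC(=O)c1cc[c:6]([N:7]=[C:8]=[O:5])o1.O=[C:3]=[O:1]`. C6-N7 forms, while C6-C8, N7-O1 and C3-O5 break. The drawn ring has five atoms: C8, N7, O1, C3 and O5. C6 starts out on C8 and ends up on N7. With N7-O1 and C3-O5 broken, that ring is open and two molecules stand apart: C3 with O1 and its carbonyl oxygen as carbon dioxide, and the chain of N7, C8 and O5 on C6. C8-O5 rises to a double bond, and O1-C3 rises to a double bond. The ring that carries C6 and the acetyl group stands unchanged on both sides.

As drawn, from left to right, this step is a loss of carbon dioxide from a dioxazolone to an isocyanate (the Lossen type).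

We take the saddle point and the minima on both sides as optimised at B3LYP-D3(BJ)/def2-SVP in the gas phase, and every other level we write up is a single point on those geometries. How high is the saddle point above the reactant? What energy separates the two sides? And how far do these numbers differ from level to level?

The level is B3LYP-D3(BJ)/def2-SVP in the gas phase and the energies are given in electronic energy, unless something else is named; a barrier is counted from the reactant at its lowest located minimum. The calculation arrives at a barrier in electronic energy above the reactant at its lowest located minimum at B3LYP-D3(BJ)/def2-SVP in the gas phase that comes to 40.8 kcal/mol. For the step as a whole, we write down a reaction energy in electronic energy between the separate, relaxed molecules of the two sides at B3LYP-D3(BJ)/def2-SVP in the gas phase that comes to -44.9 kcal/mol.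

We keep the basis set for the next entry. Here we have a barrier in electronic energy above the reactant at its lowest located minimum at B3LYP/def2-SVP//B3LYP-D3(BJ)/def2-SVP in the gas phase that comes to 41.0 kcal/mol. Beside it we note a reaction energy in electronic energy between the separate, relaxed molecules of the two sides at B3LYP/def2-SVP//B3LYP-D3(BJ)/def2-SVP in the gas phase that comes to -48.2 kcal/mol. In electronic energy in the gas phase, the change from B3LYP-D3(BJ)/def2-SVP to B3LYP/def2-SVP//B3LYP-D3(BJ)/def2-SVP moves the barrier, counted from the reactant at its lowest located minimum, by 0.2 kcal/mol, which counts as about the same.

Next comes another basis set. Our board now carries a barrier in electronic energy above the reactant at its lowest located minimum at B3LYP/6-31G(d)//B3LYP-D3(BJ)/def2-SVP in the gas phase that comes to 39.9 kcal/mol. For the two sides we add a reaction energy in electronic energy between the separate, relaxed molecules of the two sides at B3LYP/6-31G(d)//B3LYP-D3(BJ)/def2-SVP in the gas phase that comes to -42.8 kcal/mol. In electronic energy in the gas phase, the change from B3LYP-D3(BJ)/def2-SVP to B3LYP/6-31G(d)//B3LYP-D3(BJ)/def2-SVP moves the barrier, counted from the reactant at its lowest located minimum, by 0.9 kcal/mol, which counts as about the same.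

Last on the board come another functional and another basis set. Now the board holds a barrier in electronic energy above the reactant at its lowest located minimum at ωB97M-V/def2-TZVP//B3LYP-D3(BJ)/def2-SVP in the gas phase that comes to 43.7 kcal/mol. The step as a whole comes with a reaction energy in electronic energy between the separate, relaxed molecules of the two sides at ωB97M-V/def2-TZVP//B3LYP-D3(BJ)/def2-SVP in the gas phase that comes to -41.8 kcal/mol. In electronic energy in the gas phase, the change from B3LYP-D3(BJ)/def2-SVP to ωB97M-V/def2-TZVP//B3LYP-D3(BJ)/def2-SVP raises the barrier, counted from the reactant at its lowest located minimum, by 3.0 kcal/mol.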